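A: Look at what sits on the reacting atoms in `Brc1ccc([C:1]2=[CH:7][CH:9]=[CH:6][C@H:5]2[SiH3:2])cc1>>Brc1ccc([C:1]2=[CH:5][C@H:6]([SiH3:2])[CH:9]=[CH:7]2)cc1`. C5 carries the silyl group and one hydrogen. One neighbour of C5, C1, carries the bromophenyl ring, and the other neighbour, C6, carries one hydrogen. The ring has five carbons as drawn.

B: What has to change between the two sides?

A: In the product the silyl group sits on C6, and C5 carries only a hydrogen. Si2-C5 breaks and Si2-C6 forms. C5-C1 rises to a double bond, and so does C9-C7. C6-C9 drops to a single bond, and so does C7-C1.

A: As drawn, from left to right, this step is a [1,5]-sigmatropic shift of a silyl group around a cyclopentadiene ring.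

B: How high is the saddle point between these two structures? When someone says "the barrier", which number do they mean? And where does the step end relative to its start?

A: One saddle point carries several correct numbers. Let me fix the convention. Energies are given in electronic energy at ωB97M-V/def2-TZVP//B3LYP-D3(BJ)/def2-SVP in the gas phase, unless something else is named, and a barrier is counted from the reactant at its lowest located minimum. With that convention, the calculation finds a barrier in electronic energy above the reactant at its lowest located minimum at ωB97M-V/def2-TZVP//B3LYP-D3(BJ)/def2-SVP in the gas phase that comes to 12.5 kcal/mol.

B: That is the bare electronic figure. Put in the zero-point energy.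

A: The step then has a barrier in electronic energy with zero-point energy above the reactant at its lowest located minimum at ωB97M-V/def2-TZVP//B3LYP-D3(BJ)/def2-SVP in the gas phase that comes to 12.2 kcal/mol. As a shift, going from electronic energy to electronic energy with zero-point energy at B3LYP-D3(BJ)/def2-SVP in the gas phase moves the barrier, counted from the reactant at its lowest located minimum, by 0.4 kcal/mol, which counts as about the same.

B: What exactly is the enthalpy of activation?

A: It is the heat taken up at constant pressure in going from the reactant to the transition state.

B: And its value for this step?

A: The silyl shift has a barrier in enthalpy above the reactant at its lowest located minimum at ωB97M-V/def2-TZVP//B3LYP-D3(BJ)/def2-SVP in the gas phase that comes to 11.8 kcal/mol. As a shift, going from electronic energy to enthalpy at B3LYP-D3(BJ)/def2-SVP in the gas phase moves the barrier, counted from the reactant at its lowest located minimum, by 0.8 kcal/mol, which counts as about the same.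

B: And the free energy?

A: Here we reach a barrier in free energy (harmonic, 1 atm) above the reactant at its lowest located minimum at ωB97M-V/def2-TZVP//B3LYP-D3(BJ)/def2-SVP in the gas phase that comes to 12.7 kcal/mol. In shift form, going from electronic energy to free energy (harmonic, 1 atm) at B3LYP-D3(BJ)/def2-SVP in the gas phase moves the barrier, counted from the reactant at its lowest located minimum, by 0.1 kcal/mol, which counts as about the same.

B: The treatment of low modes is still open.

A: That choice gives a barrier in free energy (low modes after Grimme, 1 atm) above the reactant at its lowest located minimum at ωB97M-V/def2-TZVP//B3LYP-D3(BJ)/def2-SVP in the gas phase that comes to 12.6 kcal/mol.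

B: And the standard state?

A: The change of standard state brings a barrier in free energy (harmonic, 1 M) above the reactant at its lowest located minimum at ωB97M-V/def2-TZVP//B3LYP-D3(BJ)/def2-SVP in the gas phase that comes to 12.7 kcal/mol. Its companion with the other treatment of low modes is a barrier in free energy (low modes after Grimme, 1 M) above the reactant at its lowest located minimum at ωB97M-V/def2-TZVP//B3LYP-D3(BJ)/def2-SVP in the gas phase that comes to 12.6 kcal/mol.

B: Where does the step lead?

A: The path has a reaction energy in electronic energy between the minima at the two ends of the path at B3LYP-D3(BJ)/def2-SVP in the gas phase that comes to 1.7 kcal/mol. The path shows a reaction energy in electronic energy between the minima at the two ends of the path at ωB97M-V/def2-TZVP//B3LYP-D3(BJ)/def2-SVP in the gas phase that comes to 0.7 kcal/mol.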